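The forecaster saw the drawn structures and the bonds that change. It saw no number of the calculation. I start from the same drawing: `Brc1ccc(-[c:7]2[n:2][n:10][cH:11][n:9][n:8]2)cc1.[CH:5]#[CH:3]>>Brc1ccc([C@@:7]23[N:2]=[N:10][C@@H:11]([N:9]=[N:8]2)[CH:3]=[CH:5]3)cc1`.

The step drawn here, read from left to right, is a Diels-Alder reaction of an azine with an alkyne.

Partner A is `Brc1ccc(-[c:7]2[n:2][n:10][cH:11][n:9][n:8]2)cc1`, which bears N2, C7, N8, N9, N10 and C11, and partner B is `[CH:5]#[CH:3]`, which bears C3 and C5.

I read the ring of partner A. It has six atoms: C7, N2, N10, C11, N9 and N8, in that order around the ring. C7 and C11 stand opposite each other. C7 carries the bromophenyl group. C11 carries a hydrogen. Partner B has just C3 and C5. Two bonds form: C7-C5 and C11-C3. N8-N9 rises to a double bond. N2-N10 rises to a double bond. C7-N8 and C7-N2 each drop to a single bond. N9-C11 and N10-C11 each drop to a single bond. In the product, C3 and C5 are linked by a double bond.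

What would somebody with only this drawing say? The forecaster reasoned that the ring of partner A would be the electron-poor half. It expected the filled orbital of the alkyne to feed the empty orbital of the ring. It thought acetylene a weak donor, and that should push the barrier up. It reasoned that the many nitrogens should make the ring easy to disrupt, and that this should keep the barrier down. It judged the barrier from those two pulls.

The forecaster expected the two new bonds to be unequal. It thought the bromophenyl group on C7 would slow that end. It reasoned that C11 should engage acetylene sooner. It expected C11-C3 to be the shorter forming bond and C7-C5 the longer one. It pictured both bonds as still long with the ring already distorted. It concluded that the transition state would be central.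

Now I go to the computed path. The path has a single stage.

I take the new bonds one at a time. The optimised structure has C7-C5 at 2.23 Å at the transition state. The forecast of 2.30 Å for C7-C5 was 0.07 Å too long, which counts as a hit. I go on to the other new bond, where the calculation finds C11-C3 at 2.08 Å. The forecast of 2.18 Å for C11-C3 was 0.10 Å too long, which counts as a hit. I set the two side by side. C7-C5 at the transition state, 2.23 Å, is longer than C11-C3, 2.08 Å. For scale I need the other end of the path, which has C7-C5 at 1.49 Å at the product end of the path and C11-C3 at 1.49 Å.

How far along is that structure? I want bond orders now. By bond order is meant the Wiberg bond order in the IAO basis, by charge the IAO charge, at B3LYP-D3(BJ)/def2-SVP. The new bonds show a C7-C5 bond order of 0.30 at the transition state and a C11-C3 bond order of 0.37. The two nitrogen pairs show an N8-N9 bond order of 1.61 and an N2-N10 bond order of 1.61. The ring bonds at C7 show a C7-N8 bond order of 1.22 and a C7-N2 bond order of 1.22. The ring bonds at C11 show an N9-C11 bond order of 1.23 and an N10-C11 bond order of 1.23. Partner B shows a C5-C3 bond order of 2.53.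

I turn these into progress. C7-C5 stands at 29% of its change in bond order. C11-C3 stands at 36% of its change in bond order. On average the two forming bonds stand at 32% of their change in bond order, and the structure carries a synchronicity of 0.89 at the transition state. As to where this structure lies on the path, the blind forecast that the transition state would be central does not hold: the saddle point is early.

Next I ask about the orbitals of the two partners. There are two gaps to compare, and the gap from the HOMO of partner A to the LUMO of partner B at B3LYP-D3(BJ)/def2-SVP, 7.5 eV, is larger than the gap from the HOMO of partner B to the LUMO of partner A at B3LYP-D3(BJ)/def2-SVP, 4.9 eV. I check the charge as well. Partner A has taken up 0.09 e of charge at the transition state, and partner B has given up 0.09 e of charge at the transition state.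

The height remains. Unless something else is named, an energy here is an enthalpy at ωB97M-V/def2-TZVP on geometries from B3LYP-D3(BJ)/def2-SVP in the gas phase and a barrier is counted from the complex of the two partners. I settle the two ends of the step: the calculation puts down a reaction energy that comes to -33.3 kcal/mol in enthalpy between the minima at the two ends of the path at ωB97M-V/def2-TZVP//B3LYP-D3(BJ)/def2-SVP in the gas phase. Then I split the climb into its parts. Partner A demands an electronic distortion energy of partner A of 18.8 kcal/mol at B3LYP-D3(BJ)/def2-SVP in the gas phase. Partner B demands an electronic distortion energy of partner B of 9.3 kcal/mol at B3LYP-D3(BJ)/def2-SVP in the gas phase. Between the two stands an electronic interaction energy of -13.7 kcal/mol between the two distorted partners at the transition state at B3LYP-D3(BJ)/def2-SVP in the gas phase. The 18.8 kcal/mol of electronic energy to distort partner A, the 9.3 kcal/mol of electronic energy to distort partner B and the electronic interaction energy of -13.7 kcal/mol between them add up to the barrier of 14.4 kcal/mol in electronic energy above the separated molecules at B3LYP-D3(BJ)/def2-SVP in the gas phase.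

One number is still open, the height above the complex. I arrive at a 20.0 kcal/mol barrier in enthalpy above the complex of the two partners at ωB97M-V/def2-TZVP//B3LYP-D3(BJ)/def2-SVP in the gas phase. The blind forecast of 21.0 kcal/mol for the barrier in enthalpy above the complex of the two partners at ωB97M-V/def2-TZVP//B3LYP-D3(BJ)/def2-SVP in the gas phase was 1.0 kcal/mol too high, which counts as a hit.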